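`C[C:2](=[CH2:9])[C-:4](C#N)[N+:6](C)=[CH2:7]>>C[C:2]1=[C:4](C#N)[N:6](C)[CH2:7][CH2:9]1`

`CCC[C-:4]([C:2](C)=[CH2:9])[N+:6](C)=[CH2:7]>>CCC[C:4]1=[C:2](C)[CH2:9][CH2:7][N:6]1C`

Taken from left to right as drawn, each of the two reactions is a 1,5-electrocyclisation of a C-vinyl azomethine ylide.

Both reactions share one five-atom chain on the left-hand side, running C9, C2, C4, N6, C7, with a methyl group on C2 and another on N6. In the cyano member and in the propyl member alike, that chain stands open: a double bond joins C9 and C2, a second joins N6 and C7, C4 carries the formal negative charge and N6 the formal positive one. The right-hand side of each reaction is a neutral five-membered ring holding one nitrogen atom. Its new bond is C7-C9, a single bond between the two methylene ends of the chain, and this bond closes the ring. C2-C9 drops to a single bond, N6-C7 drops to a single bond, and C4-C2 rises to a double bond. The formal charges on C4 and N6 are gone. The one group that is changed stands on C4: a cyano group in the cyano member, a propyl group in the propyl member. It sits on C4 on both sides, directly on an atom whose bonds change. C4 is no end of C7-C9: N6 stands between C4 and C7, and C2 between C4 and C9.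

Right-hand side less left-hand side, taken between the reactant and the product, each at its lowest located minimum: that is either member's reaction energy; the four reaction energies are electronic energies, computed for the gas phase; lower means further towards the negative; at 1.0 kcal/mol or less apart, two reaction energies are too close to call; at neither level is a structure relaxed again: reactants and products stand as optimised at B3LYP-D3(BJ)/def2-SVP. The cyano member's reaction energy at B3LYP-D3(BJ)/def2-SVP amounts to -36.3 kcal/mol, the propyl member's to -45.6 kcal/mol; the two differ by 9.3 kcal/mol, with the propyl member the lower. For the reaction energy at B3LYP-D3(BJ)/def2-TZVP the calculation returns -33.7 kcal/mol for the cyano member and -42.6 kcal/mol for the propyl member, so that the propyl member lies 8.9 kcal/mol lower. On paper, the propyl member's reaction forwards and the cyano member's backwards add up to an exchange, whose energy is the propyl member's reaction energy less the cyano member's. The step from B3LYP-D3(BJ)/def2-SVP to B3LYP-D3(BJ)/def2-TZVP changes the reaction energy of the cyano member by +2.6 kcal/mol and that of the propyl member by +3.0 kcal/mol; that takes the difference from -9.3 kcal/mol to -8.9 kcal/mol: a change of 0.4 kcal/mol. From 112 reactions of this class 154 pairs were formed and counted: by size, reaction energies shift by 2.7 kcal/mol in the median and differences change by 0.4 kcal/mol; eight in ten differences change by no more than 0.6 kcal/mol; 132 pairs can be ranked at B3LYP-D3(BJ)/def2-SVP, and at B3LYP-D3(BJ)/def2-TZVP the ranking is unchanged in 127, reversed in none and lost, as too close, in 5; this pair was itself counted for the class. For a pair of the class that was not counted, take the difference at B3LYP-D3(BJ)/def2-TZVP to be its value at B3LYP-D3(BJ)/def2-SVP: within 0.6 kcal/mol of that value eight times out of ten; in 127 of the 132 ranked pairs the lower member stays the same; for a single reaction energy the median shift is 2.7 kcal/mol: at least twice a difference's 0.4 kcal/mol; whether either level is right in itself, these counts do not say. In this pair the difference changes by 0.4 kcal/mol, within the rule's 0.6 kcal/mol; the ranking is the same both times: the propyl member lies lower at B3LYP-D3(BJ)/def2-SVP and at B3LYP-D3(BJ)/def2-TZVP.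

How often such an estimate holds was counted on some computed cases of the class; for further cases it may hold less often.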